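`Cl[C:2]1=[CH:4]C[CH:3]=[CH:8]1.c1coc([C:9](c2ccco2)=[S:1])c1`

Reading the drawing, chlorine sits on C2, right beside the reacting carbon C4, and two furan rings sit on the reacting carbon C9, each joined through the ring carbon next to its oxygen: `Cl[C:2]1=[CH:4]C[CH:3]=[CH:8]1.c1coc([C:9](c2ccco2)=[S:1])c1>>Cl[C:2]1=[CH:8][C@H:3]2C[C@@H:4]1[C:9](c1ccco1)(c1ccco1)[S:1]2`. As drawn, from left to right, this step is a hetero-Diels-Alder reaction of a diene with a thiocarbonyl compound. The chlorinated molecule, `Cl[C:2]1=[CH:4]C[CH:3]=[CH:8]1`, is a five-membered ring with two carbon-carbon double bonds, C4-C2 and C8-C3, linked by the single bond C2-C8. C3 and C4 are the two ends of this diene. Each carries one hydrogen, and the ring's methylene group links one to the other. The partner, `c1coc([C:9](c2ccco2)=[S:1])c1`, brings the carbon-sulfur double bond C9-S1. Sulfur carries no group of its own, and C9 is its one neighbour. Two bonds form. C4-C9 joins the diene end beside the chlorine-bearing carbon to the thiocarbonyl carbon, and C3-S1 joins the diene end beside C8 to sulfur. C4-C2, C8-C3 and C9-S1 each drop to a single bond, and C2-C8 rises to a double bond. The product, `Cl[C:2]1=[CH:8][C@H:3]2C[C@@H:4]1[C:9](c1ccco1)(c1ccco1)[S:1]2`, has a new six-membered ring made of C4, C2, C8, C3, S1 and C9, with the methylene group as a bridge across it. C3 now bears sulfur, C4 now bears C9, and C9 is a saturated carbon holding sulfur, C4 and the two furan rings. On geometries from B3LYP-D3(BJ)/def2-SVP throughout: electronic energies in the gas phase, with barriers from the separated molecules. The barrier of this step: 17.2 kcal/mol at B3LYP/def2-SVP; 2.7 kcal/mol at B3LYP-D3(BJ)/def2-SVP; the move, -14.5 kcal/mol. In its class 148 steps are computed alike, median move -12.4 kcal/mol; the middle eight tenths reach from -14.7 kcal/mol to -9.6 kcal/mol: this step lies inside that span. On a next step computed alike the B3LYP/def2-SVP barrier and the class's median together estimate the barrier that B3LYP-D3(BJ)/def2-SVP would give, allowance 2.8 kcal/mol: among the steps counted the allowance covered eight of ten or more. Taken as it is, this step's barrier at B3LYP/def2-SVP misses the one at B3LYP-D3(BJ)/def2-SVP by 14.5 kcal/mol; the class's median added gives a sum of 4.8 kcal/mol, 2.1 kcal/mol away: within the allowance. This step belongs to the 148 steps counted.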